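`C[C:7]1(C)[CH:9]=[C:2](c2cccc(F)c2)[CH:6]=[CH:5][S:1]1`

Two methyl groups sit on C7, the ring carbon bonded to S1, and a fluorophenyl group sits on C2. C9 lies between those two carbons and carries one hydrogen. On the other side of the ring, C6 and C5 carry one hydrogen each, and C5 is the second neighbour of S1. The ring as drawn has six atoms. The step as drawn is `C[C:7]1(C)[CH:9]=[C:2](c2cccc(F)c2)[CH:6]=[CH:5][S:1]1>>C[C:7](C)=[CH:9]/[C:2](c1cccc(F)c1)=[CH:6]\[CH:5]=[S:1]`. As drawn, from left to right, this step is a six-electron ring opening of a 2H-thiopyran, in which the bond from sulfur to the saturated ring carbon breaks, to an open-chain thiocarbonyl compound with a cis middle double bond. Reading the two sides against each other, S1-C7 breaks. S1-C5, C7-C9 and C2-C6 each rise to a double bond, while C9-C2 and C6-C5 each drop to a single bond.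

From the structures alone, one would expect a single concerted process. The forecaster reasoned that the ring bond would stretch and break as the double bonds shifted along the chain. It judged an intermediate to be implausible, with one transition state expected between the two ends. The forecaster expected the opening to run uphill because the new carbon-sulfur double bond would give back little of the energy spent on the broken single bond. It reasoned that an uphill step should have a late transition state, with the ring bond already long at that point. It argued that the uphill balance would push the barrier up, and that the methyl and fluorophenyl groups would temper it only in part.

Now the calculation. What follows is electronic energy at B3LYP-D3(BJ)/def2-SVP in the gas phase wherever nothing else is named, with each barrier counted from the minimum at the reactant end of the path. The charges are IAO charges and the bond orders are of Wiberg's kind, in the IAO basis.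

The bond to watch is S1-C7. 25% into the stretch of the path in which the bonds change, the electronic energy at B3LYP-D3(BJ)/def2-SVP in the gas phase stands at 13.5 kcal/mol above the minimum at the reactant end of the path; S1-C7 is 2.22 Å long (bond order 0.76). S1-C7 is half changed at 49% of the stretch of the path in which the bonds change.

Where does the transition state lie? The transition state comes at 65% of that stretch. The blind forecast that the transition state would be late holds: judged by how far the bond change has come at the transition state, 73% (under 40% early, over 60% late), the transition state is late; the per cent of the stretch says where it lies on the way, which is another measure. The blind forecast that the path would run in one stage holds: the path has a single stage.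

Next comes the height of the climb. The calculation sets it at a 29.9 kcal/mol barrier in electronic energy above the minimum at the reactant end of the path at ωB97M-V/def2-TZVP//B3LYP-D3(BJ)/def2-SVP in the gas phase. The path's own level gives a 21.4 kcal/mol barrier in electronic energy above the minimum at the reactant end of the path at B3LYP-D3(BJ)/def2-SVP in the gas phase. The blind forecast of 32.0 kcal/mol for the barrier in electronic energy above the minimum at the reactant end of the path at B3LYP-D3(BJ)/def2-SVP in the gas phase was 10.6 kcal/mol too high.

Back to S1-C7 on the far side of the saddle point. 76% into the stretch of the path in which the bonds change, the electronic energy at B3LYP-D3(BJ)/def2-SVP in the gas phase stands at 21.0 kcal/mol above the minimum at the reactant end of the path; S1-C7 is 2.73 Å long (bond order 0.18). At 76% of that stretch the path is not yet at its end: the energy there lies 4.3 kcal/mol above the minimum at the product end of the path. The step as a whole carries a reaction energy in electronic energy between the minima at the two ends of the path at B3LYP-D3(BJ)/def2-SVP in the gas phase that comes to 16.7 kcal/mol.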